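`FC(F)[C:5]1=[C:4](Cl)[CH2:1][N:6]=[N:3][CH2:9]1`

A difluoromethyl group sits on C5 and a chlorine atom sits on C4, and the reaction as drawn is `FC(F)[C:5]1=[C:4](Cl)[CH2:1][N:6]=[N:3][CH2:9]1>>FC(F)[C:5]([C:4](Cl)=[CH2:1])=[CH2:9].[N:6]#[N:3]`. C4 and C5 are joined by the carbon-carbon double bond of the ring. Each of them has a methylene neighbour: C1 is bonded to C4, and C9 is bonded to C5. Each methylene carbon is in turn bonded to a nitrogen atom, C1 to N6 and C9 to N3, and N3 and N6 are joined by a double bond. Reading from C5 through C4, C1, N6, N3 and C9 back to C5 gives a six-membered ring with two double bonds, one between carbons and one between nitrogens. No atom as drawn bears a formal charge.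

Which bonds must break? The products are the open-chain diene `[CH2:1]=[C:4](Cl)[C:5](=[CH2:9])C(F)F` and the nitrogen molecule `[N:6]#[N:3]`. N3 and N6 leave as one unit, and neither keeps a bond to carbon. Two bonds break: C1-N6 and C9-N3. The drawn reaction joins no pair of atoms that stood apart in the reactant.

What becomes of the bonds that remain? C1-C4 rises to a double bond, and C5-C9 rises to a double bond. C4-C5 drops to a single bond. N3-N6 rises to a triple bond. The four carbons C1, C4, C5 and C9 then form a chain with a double bond at each end, and each methylene end keeps its two hydrogens.

Where do the two groups end up? They stay on the inner carbons of the chain, the chlorine atom on C4 and the difluoromethyl group on C5. The two breaking bonds differ as drawn: C1 stands next to the carbon with chlorine, and C9 stands next to the carbon with the difluoromethyl group.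

How high is the barrier to this step?

Energies are electronic, at B3LYP-D3(BJ)/def2-SVP; the barrier is counted from the minimum at the reactant end of the path; each number in a solvent rests on single points at the gas-phase geometries and is set against the gas phase; 0.5 kcal/mol or less counts as about the same. For the step as drawn, the calculation gives a barrier of 11.2 kcal/mol in the gas phase. For acetonitrile, the conductor-like model raises the barrier by 1.6 kcal/mol; SMD raises it by 2.4 kcal/mol. For toluene, the conductor-like model raises the barrier by 0.9 kcal/mol; SMD raises it by 1.5 kcal/mol. In the conductor-like model the barrier comes out 0.7 kcal/mol higher in acetonitrile than in toluene.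

Charges are IAO charges. The labelled atoms are the ring atoms C1, C4, C5, C9, N3 and N6 as drawn, and the bonds that change at them are C1-N6, C9-N3, C1-C4, C5-C9, N3-N6 and C4-C5. Signs aside, the labelled atoms bear about as much charge at the transition state as at the reactant end of the path. In every 100 steps computed alike whose labelled atoms bear about as much charge, signs aside, at the transition state, acetonitrile in the conductor-like model lowers the barrier in 51, raises it in 16 and leaves it about the same in 33: this step belongs to the 16 with the higher barrier; in SMD acetonitrile raises this step's barrier.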